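Let us begin with what the forecaster could see, and what it could not. It had the drawn structures and the bonds that change, and it had the level and the medium. It had no number from the calculation. We put the same drawing on the board: `C/[CH:4]=[CH:8]\[CH2:5][O:3]/[CH:7]=[CH:9]/c1ccc(C#N)cc1>>C[C@H:4]([CH:8]=[CH2:5])[C@@H:9](c1ccc(C#N)cc1)[CH:7]=[O:3]`.

The step drawn here, read from left to right, is a Claisen-type [3,3]-sigmatropic rearrangement of an allyl vinyl or allyl aryl ether, sulfide or amine.

Let us read the left side slowly. O3 links two arms. One arm runs from O3 through C5 and C8 to C4, with a double bond between C8 and C4 and a methyl group on C4. The other arm runs from O3 through C7 to C9, with a double bond between C7 and C9 and a para-cyanophenyl ring on C9. On the right, C4 and C9 are joined, C7 and O3 make the aldehyde group, and C8 and C5 make a terminal alkene. So C9-C4 forms and O3-C5 breaks. C7-O3 rises to a double bond and C5-C8 rises to a double bond, while C9-C7 drops to a single bond and C8-C4 drops to a single bond.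

The forecaster reasoned from the barrier of the parent system. It thought the aryl ring on C9 should ease the passage by carrying partial radical or charge character at C9. It expected the same ring to stabilise the reactant through conjugation with the double bond between C7 and C9. A pseudo-axial methyl on C4 would add slightly to the barrier. The forecaster concluded that the barrier should lie a little below the parent value. For the geometry, the forecaster reasoned that the aryl group should lengthen C9-C4 somewhat. It pictured O3-C5 as stretched too. The forecaster concluded that a partly broken O3-C5 and a partly formed C9-C4 would put the transition state in the middle of the path.

Now we turn to the calculation, and to the saddle point itself. The optimised structure has a single imaginary frequency of 340i cm-1. There the reacting atoms form a ring of six atoms, in a chair.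

We take the breaking bond next. Our starting value is O3-C5 measuring 1.43 Å at the reactant end of the path. The saddle point then has O3-C5 measuring 2.03 Å at the transition state. The forecast of 1.96 Å for O3-C5 proved 0.07 Å too short, which counts as a hit.

The new bond ends as C9-C4 measuring 1.58 Å at the product end of the path. At the saddle point we find C9-C4 measuring 2.47 Å at the transition state. The forecast of 2.28 Å for C9-C4 proved 0.19 Å too short.

How high is the climb to this structure? What follows is electronic energy at PBE0-D3(BJ)/def2-TZVP on geometries from B3LYP-D3(BJ)/def2-SVP in the gas phase, with each barrier counted from the minimum at the reactant end of the path, wherever nothing else is named. On the geometries optimised at B3LYP-D3(BJ)/def2-SVP, the saddle point's and those of the minima on both sides, the barrier in electronic energy above the minimum at the reactant end of the path in the gas phase comes to 24.7 kcal/mol at B3LYP-D3(BJ)/def2-SVP, 29.2 kcal/mol at B3LYP/6-31G(d), 23.3 kcal/mol at B3LYP-D3(BJ)/6-31G(d), 23.3 kcal/mol at B3LYP-D3(BJ)/def2-TZVP and 27.2 kcal/mol at PBE0-D3(BJ)/def2-TZVP. The blind forecast of 28.5 kcal/mol for the barrier in electronic energy above the minimum at the reactant end of the path at PBE0-D3(BJ)/def2-TZVP//B3LYP-D3(BJ)/def2-SVP in the gas phase proved 1.3 kcal/mol too high, which counts as a hit. For the step as a whole, we write down a reaction energy of -7.7 kcal/mol at PBE0-D3(BJ)/def2-TZVP//B3LYP-D3(BJ)/def2-SVP in the gas phase, in electronic energy, between the minima at the two ends of the path.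

How far have the bonds come at the saddle point? The charges are IAO charges and the bond orders are of Wiberg's kind, in the IAO basis, at B3LYP-D3(BJ)/def2-SVP. The two bonds drawn as forming and breaking show a C9-C4 bond order of 0.24 at the transition state and an O3-C5 bond order of 0.34. On the side of O3 we have a C7-O3 bond order of 1.47 and a C9-C7 bond order of 1.40. On the side of C5 we have a C5-C8 bond order of 1.43 and a C8-C4 bond order of 1.50. The atoms of the breaking bond carry charges too: O3 goes from a charge of -0.31 e on O3 at the reactant end of the path to a charge of -0.42 e on O3 at the transition state. Its partner goes from a charge of -0.04 e on C5 at the reactant end of the path to a charge of -0.13 e on C5 at the transition state.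

In terms of progress, O3-C5 has made 63% of its change in bond order, and C9-C4 has made 26% of its change in bond order. The two forming and breaking bonds have made 44% of their change in bond order on average. Looking at the motion across the saddle point, of the stretching of the two forming and breaking bonds in the imaginary mode, O3-C5 makes up 63%. O3-C5 is further along than C9-C4 at the transition state. Along the path the bonds change in one stage, and along the path O3-C5 changes before C9-C4.

Where on the path does the saddle point lie? The blind forecast that the transition state would be central holds: the saddle point is central.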